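`N#C[C:2]([CH:1]=[CH2:5])=[CH2:3].C[C:9](c1ccccc1)=[S:8]`

One group changes, and nothing else: the group on C2 is a cyano group in one reaction and a formyl group in the other. I write the cyano reaction as drawn: `N#C[C:2]([CH:1]=[CH2:5])=[CH2:3].C[C:9](c1ccccc1)=[S:8]>>C[C@@:9]1(c2ccccc2)[CH2:3][C:2](C#N)=[CH:1][CH2:5][S:8]1`. I write the formyl reaction beside it: `O=C[C:2]([CH:1]=[CH2:5])=[CH2:3].C[C:9](c1ccccc1)=[S:8]>>C[C@:9]1(c2ccccc2)[CH2:3][C:2](C=O)=[CH:1][CH2:5][S:8]1`. The partner is the same in both: `CC(=S)c1ccccc1`.

Where does the group sit? I read the labels. Two bonds form, C3-C9 and C5-S8. C2 gains neither of them. C2 is joined to C3, so the group stands next to an atom that gains a bond. C1 stands between C2 and C5. In the drawn product, C2-C1 rises to a double bond, C3-C2 drops to a single bond, C1-C5 drops to a single bond and C9-S8 drops to a single bond. The six-membered ring holds C9, C3, C2, C1, C5 and S8.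

I have three questions. What does the swap do to the barrier? What happens at C3-C9, next to the group? What happens at C5-S8, with C1 in between?

I need an energy scale now. Energies are given in electronic energy at ωB97M-V/def2-TZVP//B3LYP-D3(BJ)/def2-SVP in the gas phase and a barrier is counted from the separated molecules, unless something else is named. On the barrier, from the cyano member to the formyl member the barrier in electronic energy above the separated molecules at ωB97M-V/def2-TZVP//B3LYP-D3(BJ)/def2-SVP in the gas phase goes down by 1.8 kcal/mol, from 13.1 kcal/mol to 11.3 kcal/mol.

Now each transition state. In each member the reacting atoms form a ring of six atoms, and the shape is exo. I begin with the distances. The cyano member shows C3-C9 at 2.32 Å and C5-S8 at 2.42 Å at the transition state of the cyano member. The formyl member shows C3-C9 at 2.31 Å and C5-S8 at 2.48 Å at the transition state of the formyl member.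

I also want to know how far the bonds have come. By bond order is meant the Wiberg bond order in the IAO basis, at B3LYP-D3(BJ)/def2-SVP. The two members are about the same in the C3-C9 distance, the mean share of their change in bond order that the two forming bonds have made and the synchronicity, all at the transition state.

I go to the bond that stands apart from the group: C5-S8. C5-S8 at the transition state of the formyl member, 2.48 Å, is longer than that bond at the transition state of the cyano member, 2.42 Å.

Within the formyl member, which new bond has come further? At the transition state of the formyl member, C5-S8 and C3-C9 are about equally far along. Where do the saddle points stand on the path? The transition state is early in both members.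

Then the end of the step. The ring is closed and both new bonds are in place. The reaction energy in electronic energy between the separate, relaxed molecules of the two sides at ωB97M-V/def2-TZVP//B3LYP-D3(BJ)/def2-SVP in the gas phase for the formyl member, -43.6 kcal/mol, is lower than that for the cyano member, -40.5 kcal/mol.

I close with one look back at the barriers. The barrier in electronic energy above the separated molecules at B3LYP-D3(BJ)/def2-SVP in the gas phase for the cyano member, 6.7 kcal/mol, is higher than that for the formyl member, 5.1 kcal/mol.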